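Here is the drawing we have in front of us, with the reacting atoms numbered: `CO[C:6](=O)[C@:7]1(C)[CH:2]=[CH:5][C:1](C(F)F)=[CH:3]1>>CO[C:6](=O)[C@H:2]1[C:7](C)=[CH:3][C:1](C(F)F)=[CH:5]1`.

The forecaster thought straight away of the ester carbon C6 as the atom to watch. Before we follow that thought, let us read the board slowly. The ring holds five carbons. We walk round it in the order C7, C2, C5, C1, C3, and back to C7. In the reactant, C7 carries both the methyl group and the ester group, C1 carries the difluoromethyl group, and C2, C5 and C3 each carry one hydrogen. Going across the arrow, C6-C2 forms and C6-C7 breaks. C7-C3 rises to a double bond and C5-C1 rises to a double bond, while C2-C5 drops to a single bond and C1-C3 drops to a single bond. In the product, C2 carries the ester group and its hydrogen, and C7 keeps its methyl group. The ester group stays whole throughout, and the difluoromethyl group stays on C1.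

As drawn, from left to right, this step is a [1,5]-sigmatropic shift of an acyl group around a cyclopentadiene ring.

Now the forecast, told the way it was reasoned. The forecaster reasoned that C6 would migrate as a trigonal carbon with a low-lying antibonding orbital on its carbonyl group. It reasoned that such a carbon could bridge C7 and C2 while its own p orbital stayed in overlap with both. The forecaster expected this shift to be far easier than the migration of a methyl group. The forecaster argued that the carbonyl should accept electron density from the ring during the passage and should keep the bridged arrangement stabilised. The forecaster judged the difluoromethyl group to be remote and expected only a modest effect from it on the barrier. The forecaster inferred a definite value for the barrier from these arguments. The forecaster pictured C6 lying roughly between C7 and C2 at the saddle point. It expected C6-C7 and C6-C2 both to be much longer than ordinary single bonds, with the breaking bond somewhat shorter than the forming one. The forecaster judged that the transition state would be central.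

We turn to the calculation now, and we take things one at a time, writing each number beside the bond it belongs to. The overall shape of the path goes on the board to begin with. The path has a single stage.

We look at the breaking bond, where the computed path has C6-C7 measuring 1.53 Å at the reactant end of the path and C6-C7 measuring 1.90 Å at the transition state. The forecast of 2.12 Å for C6-C7 was 0.22 Å too long.

The forming bond comes next, and the optimised structures have C6-C2 measuring 1.52 Å at the product end of the path and C6-C2 measuring 1.90 Å at the transition state. The forecast of 2.30 Å for C6-C2 was 0.40 Å too long.

Setting the two distances side by side at the saddle point, C6-C2 at the transition state, 1.90 Å, and C6-C7, 1.90 Å, are about the same.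

We turn now from distances to electrons. The charges are IAO charges and the bond orders are of Wiberg's kind, in the IAO basis, at B3LYP-D3(BJ)/def2-SVP. The two bonds at C6 carry a C6-C2 bond order of 0.42 at the transition state and a C6-C7 bond order of 0.43. Around the ring, one pair of bonds shows a C7-C3 bond order of 1.32 and a C5-C1 bond order of 1.39. The other pair shows a C2-C5 bond order of 1.36 and a C1-C3 bond order of 1.43.

The charges go up beside these, atom by atom. The migrating carbon has a charge of 0.52 e on C6 at the reactant end of the path and a charge of 0.51 e on C6 at the transition state. The ring carbon it departs from has a charge of -0.01 e on C7 at the reactant end of the path and a charge of 0.02 e on C7 at the transition state. The ring carbon it arrives at has a charge of -0.14 e on C2 at the reactant end of the path and a charge of -0.15 e on C2 at the transition state.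

How far along the path does the saddle point stand? C6-C2 stands at 44% of its change in bond order, and C6-C7 stands at 54% of its change in bond order. The two forming and breaking bonds have made 49% of their change in bond order on average. The blind forecast that the transition state would be central holds: this is a central transition state.

That leaves the energy, which we have held back until now. Here the level is ωB97M-V/def2-TZVP//B3LYP-D3(BJ)/def2-SVP in the gas phase, energies are told in free energy (harmonic, 1 atm) and a barrier is measured from the reactant at its lowest located minimum, save where something else is named. We write down for the step as a whole a reaction energy of -3.8 kcal/mol at ωB97M-V/def2-TZVP//B3LYP-D3(BJ)/def2-SVP in the gas phase, in free energy (harmonic, 1 atm), between the reactant and the product, each at its lowest located minimum.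

How much does a continuum around the molecule move the climb? Going from the gas phase to the SMD (solvation model based on density) continuum model of acetonitrile at B3LYP-D3(BJ)/def2-SVP, in electronic energy, moves the barrier, counted from the reactant at its lowest located minimum, by 0.0 kcal/mol: the two values count as about the same. Going from the gas phase to the SMD (solvation model based on density) continuum model of toluene at B3LYP-D3(BJ)/def2-SVP, in electronic energy, moves the barrier, counted from the reactant at its lowest located minimum, by 0.2 kcal/mol: the two values count as about the same.

Now the height itself, across the methods we have on the board. On the geometries optimised at B3LYP-D3(BJ)/def2-SVP, the saddle point's and those of the minima on both sides, the barrier in free energy (harmonic, 1 atm) above the reactant at its lowest located minimum in the gas phase comes to 27.8 kcal/mol at B3LYP-D3(BJ)/def2-SVP, 27.3 kcal/mol at B3LYP/6-31G(d), 27.9 kcal/mol at M06-2X/6-31G(d), 26.7 kcal/mol at PBE0-D3(BJ)/def2-TZVP and 30.1 kcal/mol at ωB97M-V/def2-TZVP. The blind forecast of 27.0 kcal/mol for the barrier in free energy (harmonic, 1 atm) above the reactant at its lowest located minimum at ωB97M-V/def2-TZVP//B3LYP-D3(BJ)/def2-SVP in the gas phase was 3.1 kcal/mol too low.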